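`Fc1ccccc1[C:3](c1ccccc1F)=[O+:5][O-:4].[OH2:9]`

The reacting carbon C3 of `Fc1ccccc1[C:3](c1ccccc1F)=[O+:5][O-:4]` carries two benzene rings, each with a fluorine on the ring carbon next to the one bonded to C3, and the two rings are alike as drawn. C3 has a third neighbour in O5, joined to it by a double bond. O5 bears a formal positive charge and is bonded to the terminal oxygen O4, which bears a formal negative charge. The second molecule, `[OH2:9]`, is a single water molecule, in which O9 is bonded to H9 and to a second hydrogen. The reaction as drawn is `Fc1ccccc1[C:3](c1ccccc1F)=[O+:5][O-:4].[OH2:9]>>Fc1ccccc1[C:3](c1ccccc1F)([O:5][OH:4])[OH:9]`. As drawn, from left to right, this step is an addition of the O-H bond of a single water or alcohol molecule across a carbonyl oxide, computed in the gas phase.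

The two molecules on the left give one molecule on the right, `[OH:4][O:5][C:3]([OH:9])(c1ccccc1F)c1ccccc1F`. On the product side, C3-O9 is a new bond, and C3 has four neighbours: the two ring carbons, O5 and O9. O9-H9 is gone: H9 passes from O9 to the terminal oxygen, and O4-H9 is the second new bond. C3-O5 drops to a single bond. O9 now belongs to a hydroxy group on C3. O5 and O4 now make up a hydroperoxy group on C3, with O5 as its inner oxygen and H9 at its outer end. The product carries no formal charge on any atom as drawn, whereas the positive charge on O5 and the negative charge on O4 stand in the carbonyl oxide.

The energies are electronic, in the gas phase; the geometries come from B3LYP-D3(BJ)/def2-SVP and stay the same at both levels; reaction energies are differences between the separate, relaxed molecules of the two sides. For this step the calculation gives a reaction energy of -38.0 kcal/mol at B3LYP/def2-SVP and of -41.6 kcal/mol at B3LYP-D3(BJ)/def2-SVP, a shift of -3.6 kcal/mol. For this class (124 counted steps), the median shift is -4.9 kcal/mol and eight of ten fall between -6.9 kcal/mol and -2.9 kcal/mol; this step, one of those counted, lies inside that span. With a further step of this class in hand, take 4.9 kcal/mol off the value at B3LYP/def2-SVP, and the result estimates that step's reaction energy at B3LYP-D3(BJ)/def2-SVP, with a margin of 2.0 kcal/mol (how far that span reaches from its median); the margin tells how well the one level can stand in for the other in this class, not how accurate either is. For this step the rule yields -38.0 kcal/mol less 4.9 kcal/mol, that is -42.9 kcal/mol; the calculation at B3LYP-D3(BJ)/def2-SVP has -41.6 kcal/mol; the two values lie 1.3 kcal/mol apart, inside the margin; without the median shift the two values lie 3.6 kcal/mol apart.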